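In `C/[N+:4]([CH2-:9])=[CH:7]/C#N.CO[CH:1]=[CH2:6]>>CO[C@H:1]1[CH2:9][N:4](C)[C@H:7](C#N)[CH2:6]1`, a cyano group sits on C7, a methyl group on N4 and a methoxy group on C1. As drawn, from left to right, this step is a 1,3-dipolar cycloaddition of an azomethine ylide to an alkene.

What is each molecule? `[CH2-:9]/[N+:4](C)=[CH:7]\C#N` carries a formal positive charge on N4 and a formal negative charge on C9, a methylene end. N4 is double-bonded to C7, which holds one hydrogen beside its cyano group. `[CH2:6]=[CH:1]OC` is methyl vinyl ether: its double bond joins C1, the carbon that bears the oxygen, to C6, a terminal methylene.

Which bonds change? C7-C6 forms and C9-C1 forms, two new carbon-carbon bonds, and C6-C1 drops to a single bond.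

What does the product look like? In `CO[C@@H:1]1[CH2:6][C@@H:7](C#N)[N:4](C)[CH2:9]1`, C1, C9, N4, C7 and C6 make up a five-membered ring. Both N4 and C9 are formally neutral there: N4 has three single bonds, to C9, C7 and its methyl group. C1 and C7 are stereocentres as drawn.

Every barrier is taken from the separated molecules; the barriers told here are electronic energies, all at B3LYP-D3(BJ)/def2-SVP; no structure was relaxed in a solvent model: each such model acts on the gas-phase geometries as they are. This step's barrier is 3.8 kcal/mol in the gas phase and 5.5 kcal/mol in a conductor-like polarizable continuum model of toluene, and the shift is +1.7 kcal/mol. Looking at all 112 counted steps of this class, the barrier shifts by a median of +1.3 kcal/mol, in eight of ten steps by +1.0 kcal/mol to +1.9 kcal/mol; this step belongs to those counted and lies within that span. For a further step that belongs to this class, to get the barrier in the conductor-like model of toluene, add 1.3 kcal/mol to the one in the gas phase; the margin on that is 0.6 kcal/mol (so far does the span reach from its median); no error of a continuum model is in that margin, only the spread of the shift. On the present step 3.8 kcal/mol plus 1.3 kcal/mol comes out at 5.1 kcal/mol; the calculation in the conductor-like model of toluene gives 5.5 kcal/mol, and that leaves 0.4 kcal/mol, inside the margin; the barrier in the gas phase, left as it is, lies 1.7 kcal/mol from the value computed in the conductor-like model of toluene.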